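`Fc1cc(F)cc([C:7]2=[CH:1][C@@H:8]3O[C@H:6]2[CH:2]=[CH:3]3)c1>>Fc1cc(F)cc([C:7]#[CH:1])c1.o1[cH:8][cH:3][cH:2][cH:6]1`

`COC(=O)C[C:7]1=[CH:1][C@@H:8]2O[C@H:6]1[CH:2]=[CH:3]2>>COC(=O)C[C:7]#[CH:1].o1[cH:8][cH:3][cH:2][cH:6]1`

Each of the two reactions drawn here, read from left to right, is a retro-Diels-Alder loss of an alkyne from a 7-oxanorbornadiene to a furan.

One group is all that separates these two molecules: the group on C7. In the 3,5-difluorophenyl member a benzene ring with fluorines on both meta positions is bonded to C7 through a ring carbon; in the (methoxycarbonyl)methyl member C7 carries a methylene carbon, and that methylene carries a methyl ester group. The rest of the skeleton is identical in both reactants. It is a bicycle with C6 and C8 as bridgeheads. An oxygen atom links them directly, forming a one-atom bridge. One two-carbon bridge runs from C6 through C7 and C1 to C8, with a double bond between C7 and C1. The other runs from C6 through C2 and C3 to C8, with a double bond between C2 and C3. In both members two bonds break, C8-C1 and C6-C7, and no new bond between separate atoms forms. That takes the C7 and C1 unit out of the bicycle, and C7-C1 ends as a triple bond. In the ring left behind, with its oxygen still bonded to C6 and C8, C8-C3 rises to a double bond, C2-C6 rises to a double bond, and C3-C2 drops to a single bond. So the changed group stands directly on a reacting atom, C7, an end of a bond that breaks. The products are furan, common to both members, and a terminal alkyne that keeps the changed group on C7 and its hydrogen on C1.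

Which barrier is the lower is said only for gaps over 1.0 kcal/mol; both kinds of energy are computed on one set of geometries, optimised at B3LYP-D3(BJ)/def2-SVP, with the harmonic frequencies from there; for either member a barrier is the height above the reactant at its lowest located minimum; the level B3LYP-D3(BJ)/def2-SVP and the gas phase apply to every barrier here; for the free energies every molecule counts as an ideal gas at 1 atm and 298.15 K.

The 3,5-difluorophenyl member comes to a barrier of 35.0 kcal/mol in electronic energy, the (methoxycarbonyl)methyl member to one of 36.3 kcal/mol: the 3,5-difluorophenyl member has the lower barrier, by 1.3 kcal/mol.

In free energy the barrier is 30.9 kcal/mol for the 3,5-difluorophenyl member and 32.8 kcal/mol for the (methoxycarbonyl)methyl member, a gap of 1.9 kcal/mol with the 3,5-difluorophenyl member as the lower.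

With the change of the kind of energy the 3,5-difluorophenyl member's barrier moves by -4.1 kcal/mol and the (methoxycarbonyl)methyl member's by -3.5 kcal/mol; with its sign, as the (methoxycarbonyl)methyl member's barrier less the 3,5-difluorophenyl member's, the gap reads +1.3 kcal/mol and then +1.9 kcal/mol: a move of 0.6 kcal/mol.

For the 202 pairs counted in this class, which 157 reactions make up, 3.7 kcal/mol is the median size of a barrier's move and 0.2 kcal/mol that of a gap's; eight of ten gaps move by 0.5 kcal/mol or less; the order that is called in electronic energy, in 95 pairs, stands in free energy in 82, is turned round in none and is too close to call in 13; this pair is one of those counted.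

As for a further pair of this class, the gap in free energy is usually found within 0.5 kcal/mol of the gap in electronic energy; against a gap's 0.2 kcal/mol, a barrier's own median move is 3.7 kcal/mol: twice as much or more; none of these numbers says how accurate the harmonic treatment is.

Worked on this pair: a move of 0.6 kcal/mol, beyond the allowance of 0.5 kcal/mol; the pair's order holds: the 3,5-difluorophenyl member has the lower barrier in electronic energy and in free energy.

How often such an estimate holds was counted on some computed cases of the class; for further cases it may hold less often.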